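The bonds that have to be made and broken are fixed by the atom labels in `C[C:4]1=[C:5](c2ccc(F)cc2)[CH2:3][C:7](=[O:8])[CH2:2]1>>C[C:4]([C:5](c1ccc(F)cc1)=[CH2:3])=[CH2:2].[C-:7]#[O+:8]`. As drawn, from left to right, this step is a cheletropic loss of carbon monoxide from a cyclic ketone to a diene. The starting material, `C[C:4]1=[C:5](c2ccc(F)cc2)[CH2:3][C:7](=[O:8])[CH2:2]1`, is a five-membered carbocycle whose ring runs from C7 through C3, C5, C4 and C2 and back to C7. C7 is the carbonyl carbon, and O8 is the ketone oxygen on it. C4 and C5 are joined by the double bond of the ring. C2 and C3 are methylene carbons: C2 stands between C4 and C7, and C3 stands between C5 and C7. Two bonds break, C3-C7 and C2-C7. These are the two ring bonds at C7, so the carbonyl carbon departs with O8 as its one remaining partner, and the departing molecule is `[C-:7]#[O+:8]`. No pair of atoms in the drawn reaction gains a bond that it lacked in the ketone; every other change is one of bond order between atoms already joined. C3-C5 rises to a double bond. C4-C2 rises to a double bond. C5-C4 drops to a single bond. C7-O8 goes from the double bond of the ketone to the triple bond drawn for carbon monoxide. The four carbons C2, C4, C5 and C3 thus become the open chain of the diene `[CH2:2]=[C:4](C)[C:5](=[CH2:3])c1ccc(F)cc1`, with C2 and C3 as its methylene ends. Two groups sit on the reacting atoms. A methyl group is on C4 and a para-fluorophenyl group is on C5, and each stays in place on an inner carbon of the diene. C2 and C3 carry two hydrogens each on both sides of the reaction, and C7 carries no group apart from O8. The two breaking bonds therefore differ as drawn: C2-C7 has its methylene next to the methyl-bearing C4, and C3-C7 has its methylene next to the aryl-bearing C5. The fluorine is bonded to none of the reacting atoms. The ketone and the diene carry no formal charges, whereas carbon monoxide is drawn with a negative charge on C7 and a positive charge on O8. Counted from the minimum at the reactant end of the path, the energies are electronic, at B3LYP-D3(BJ)/def2-SVP in the gas phase; how far a bond has come is measured by the share made of its change in Wiberg bond order from end to end of the path. The step has a barrier of 56.2 kcal/mol and a reaction energy of +30.4 kcal/mol. At the saddle point C3-C7 measures 2.08 Å (bond order 0.43) and C2-C7 measures 2.15 Å (bond order 0.39). On the mean the two breaking bonds have come 58% of their way at the saddle point; the 333 steps of its class computed alike show a median of 58%, eight of ten between 56% and 60%: this step lies inside that span. Of these steps the half with a reaction energy of +28.4 kcal/mol or under has its saddle points at a median of 57%, the other half at 58%: in this class the two halves do not part clearly; this step is of the more uphill half. Three classes, computed alike and ordered by their median reaction energies, each with that median and, behind it, the median of how far the bonds have come at its saddle points: 196 steps of the kind a retro-Diels-Alder loss of dinitrogen from the bicyclic adduct of an azine and an alkene: -35.2 kcal/mol, 39%; 54 steps of the kind a ring closure of an alpha-diazoimine to a 1,2,3-triazole: -22.4 kcal/mol, 20%; this step's own class, 333 steps: +28.4 kcal/mol, 58%. This step's reaction energy is better taken from ωB97M-V/def2-TZVP, which on the same geometries gives +25.4 kcal/mol. At ωB97M-V/def2-TZVP the median reaction energy for this step's class would be about +24 kcal/mol in place of +28.4 kcal/mol.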